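I read the drawing: `C/[N+:7]([O-:1])=[CH:2]/c1ccc(F)cc1.FC[C:4]#[CH:6]>>C[N:7]1[O:1][C:4](CF)=[CH:6][C@@H:2]1c1ccc(F)cc1`. I take the left partner. N7 carries a methyl group and a positive formal charge. O1 sits on N7 with a negative formal charge. C2 is double-bonded to N7 and carries one hydrogen and a fluorophenyl ring. Those three atoms form a chain: O1, N7, C2. Now the right partner. C4 and C6 are joined by a triple bond. C6 is the terminal carbon and carries a hydrogen. C4 carries the fluoromethyl group.

Now the right side of the drawing. The drawn product has a five-membered ring. In it, O1 is bonded to C4 and C2 is bonded to C6. So the carbon with the fluoromethyl group ends up on oxygen, and the carbon with the hydrogen ends up on the carbon with the fluorophenyl ring. I do the bookkeeping. Two bonds form: C2-C6 and O1-C4. C2-N7 drops to a single bond. C6-C4 is triple on the left and double on the right. The formal charges on N7 and O1 are gone on the right, and C2 now bears four different groups.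

The step drawn here, read from left to right, is a 1,3-dipolar cycloaddition of a nitrone to an alkyne.

That settles what the drawing can tell me. The energies and the bond orders along the way are still open, and I need a yardstick for each. What follows is electronic energy at B3LYP-D3(BJ)/def2-SVP in the gas phase, with each barrier counted from the complex of the two partners, wherever nothing else is named. For the bonds, the bond orders are of Wiberg's kind, in the IAO basis and the charges are IAO charges. Along the path the bonds change in one stage.

I follow the path from the reactant end, and I keep my eyes on two pairs of atoms, C2 with C6 and O1 with C4. How far apart do C2-C6 and O1-C4 stand at a point on the way up? The point at 24% of the stretch of the path in which the bonds change has an electronic energy at B3LYP-D3(BJ)/def2-SVP in the gas phase of 13.5 kcal/mol above the complex of the two partners, with 2.37 Å for C2-C6 (bond order 0.16), 2.28 Å for O1-C4 (0.15).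

Where does the transition state lie? The transition state is reached at 41% of the stretch of the path in which the bonds change.

How high is it? The calculation gives a barrier of 16.7 kcal/mol in electronic energy above the complex of the two partners at B3LYP-D3(BJ)/def2-SVP in the gas phase. Beside it stands a barrier of 18.9 kcal/mol in electronic energy above the complex of the two partners at ωB97M-V/def2-TZVP//B3LYP-D3(BJ)/def2-SVP in the gas phase.

How far have the forming bonds come at that saddle point? At the transition state the two forming bonds stand, on average, at 33% of their change in bond order; under 40% counts as early and over 60% as late, so it is early; the per cent of the stretch measures something else, the place on the way.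

And at a point beyond the transition state, what do C2-C6 and O1-C4 show? The point at 77% of the stretch of the path in which the bonds change has an electronic energy at B3LYP-D3(BJ)/def2-SVP in the gas phase of 5.3 kcal/mol below the complex of the two partners, with 1.70 Å for C2-C6 (bond order 0.85), 1.73 Å for O1-C4 (0.75). The path goes on beyond the point at 77% of that stretch: the energy there is still 32.0 kcal/mol above the minimum at the product end of the path. The step has a reaction energy of -37.3 kcal/mol in electronic energy between the minima at the two ends of the path at B3LYP-D3(BJ)/def2-SVP in the gas phase.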